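`Br[c:7]1[n:10][n:9][cH:4][n:11][n:8]1.C[C:6]#[CH:3]>>C[C:6]1=[CH:3][C@:7]2(Br)[N:10]=[N:9][C@H:4]1[N:11]=[N:8]2`

`c1ccc(-[c:7]2[n:10][n:9][cH:4][n:11][n:8]2)nc1.C[C:6]#[CH:3]>>C[C:6]1=[CH:3][C@@:7]2(c3ccccn3)[N:10]=[N:9][C@@H:4]1[N:11]=[N:8]2`

Each of the two reactions drawn here, read from left to right, is a Diels-Alder reaction of an azine with an alkyne.

Both reactions use propyne as the alkyne and a tetrazine as the azine, a six-membered ring of four nitrogen atoms and two carbon atoms. The ring runs C7, N10, N9, C4, N11, N8 and back to C7, which places two nitrogen atoms on each side between C7 and C4. C4 carries a hydrogen atom in both members. In propyne, C6 carries the methyl group and C3 carries a hydrogen atom. Two bonds form: C7-C3 and C4-C6. The alkyne thereby bridges the ring across its two carbon atoms, with the hydrogen-bearing end on C7 and the methyl-bearing end on C4. No bond breaks. C7-N8, C7-N10, N11-C4 and N9-C4 each drop to a single bond, N8-N11 and N10-N9 each rise to a double bond, and the triple bond C3-C6 becomes a double bond. The one group that is changed stands on C7. The bromo member has a bromine atom there; the 2-pyridyl member has a pyridine ring, joined through its carbon next to the ring nitrogen. C7 forms a new bond, so the changed group sits directly on a reacting atom. Each product is a bicyclic adduct with C7 and C4 as bridgeheads, joined by three two-atom bridges: N10-N9, N8-N11 and C3-C6, each a double bond as drawn. C7 keeps the changed group, and C4 keeps its hydrogen atom.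

All barriers here come from one level, B3LYP-D3(BJ)/def2-SVP, in the gas phase; one set of geometries, from B3LYP-D3(BJ)/def2-SVP, serves both kinds of energy, and the harmonic frequencies come from there too; no lower barrier is named where the two lie within 1.0 kcal/mol; both members' barriers are counted from the separated molecules; to get the zero-point-corrected energy, the harmonic vibrations' zero-point energy is added to the electronic energy.

In electronic energy one finds a barrier of 13.5 kcal/mol for the bromo member and of 12.1 kcal/mol for the 2-pyridyl member; the gap is 1.4 kcal/mol, and the lower barrier is the 2-pyridyl member's.

For the bromo member the barrier in the zero-point-corrected energy is 14.7 kcal/mol, for the 2-pyridyl member it is 13.2 kcal/mol: the 2-pyridyl member has the lower barrier, by 1.5 kcal/mol.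

The bromo member's barrier moves by +1.2 kcal/mol from electronic energy to the zero-point-corrected energy, the 2-pyridyl member's by +1.1 kcal/mol; with its sign, as the 2-pyridyl member's barrier less the bromo member's, the gap reads -1.4 kcal/mol and then -1.5 kcal/mol: a move of 0.1 kcal/mol.

Over 50 counted pairs, made of 50 reactions of this class, a single barrier moves by a median of 1.2 kcal/mol, the gap of a pair by a median of 0.1 kcal/mol, signs left aside; eight of ten gaps stay within 0.3 kcal/mol; counted over the 22 pairs whose gap is called in electronic energy: the same order in the zero-point-corrected energy in 22, the other order in none, too close to call in none; the count takes in this pair too.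

When a further pair of the class is taken up, the gap in electronic energy stands for the gap in the zero-point-corrected energy, give or take 0.3 kcal/mol in eight cases of ten; the barriers themselves move at least twice as far: 1.2 kcal/mol in the median against 0.1 kcal/mol; none of these numbers says how accurate the harmonic treatment is.

This pair's gap moves by 0.1 kcal/mol, within the allowance of 0.3 kcal/mol; the order of the two holds, with the 2-pyridyl member the lower in electronic energy as in the zero-point-corrected energy.

How often such an estimate holds was counted on some computed cases of the class; for further cases it may hold less often.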